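At the reactant end of the path stands a five-membered ring with one nitrogen atom and four carbon atoms. Two carbonyl groups sit side by side in it. With its labels the molecule is `C[N:7]1[C:1](=[O:5])[C:4](=O)[C:8](Cl)=[C:2]1c1ccccc1F`. N7 carries the methyl group and is bonded to C1 and C2. C1 carries O5 as its carbonyl oxygen and is bonded to C4, which carries the second carbonyl oxygen. C8 carries chlorine and is joined by a double bond to C2, and C2 carries the fluorophenyl ring.

The reaction as drawn is `C[N:7]1[C:1](=[O:5])[C:4](=O)[C:8](Cl)=[C:2]1c1ccccc1F>>C/[N:7]=[C:2](\c1ccccc1F)[C:8](Cl)=[C:4]=O.[C-:1]#[O+:5]`. As drawn, from left to right, this step is a loss of carbon monoxide from a pyrrole-2,3-dione to an imidoylketene.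

Read from left to right, the drawing takes C1 and O5 out of the ring as carbon monoxide, `[C-:1]#[O+:5]`. Two bonds break for this: N7-C1 and C1-C4. The ring is gone on the right, and the other molecule there is an open chain, `C/[N:7]=[C:2](\c1ccccc1F)[C:8](Cl)=[C:4]=O`. In this chain N7 keeps its methyl group, C8 still carries chlorine, and C4 is joined by double bonds to C8 and to its oxygen. N7-C2 rises to a double bond, C8-C2 drops to a single bond, C4-C8 rises to a double bond, and in the carbon monoxide C1-O5 rises to a triple bond.

The path now has to be followed from the ring to these two molecules. Throughout, energies are given in electronic energy at B3LYP-D3(BJ)/def2-SVP in the gas phase, unless something else is named, and a barrier is counted from the minimum at the reactant end of the path. Likewise, the bond orders are of Wiberg's kind, in the IAO basis. The path runs in one stage.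

The two bonds to watch both end at C1. How long are N7-C1 and C1-C4 on the climb, and what bond order does each keep? 49% into the stretch of the path in which the bonds change, the electronic energy at B3LYP-D3(BJ)/def2-SVP in the gas phase stands at 49.1 kcal/mol above the minimum at the reactant end of the path; N7-C1 is 2.02 Å long (bond order 0.38), C1-C4 is 2.15 Å long (0.35).

The next question concerns the top of the climb. Where does the transition state lie? The transition state lies at 61% of the stretch of the path in which the bonds change.

How high does the transition state stand above the ring? The path has a barrier in electronic energy above the minimum at the reactant end of the path at B3LYP-D3(BJ)/def2-SVP in the gas phase that comes to 50.2 kcal/mol. Beside it stands a barrier in electronic energy above the minimum at the reactant end of the path at ωB97M-V/def2-TZVP//B3LYP-D3(BJ)/def2-SVP in the gas phase that comes to 47.4 kcal/mol.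

How far have the bond changes come at the transition state? Judged by how far the bond changes have come at the transition state, 77% on average (under 40% early, over 60% late), the transition state is late; the per cent of the stretch says where it lies on the way, which is another measure.

The atoms to look at beyond the transition state are once more N7, C1 and C4. Where do N7-C1 and C1-C4 stand on the other side of it? 98% into the stretch of the path in which the bonds change, the electronic energy at B3LYP-D3(BJ)/def2-SVP in the gas phase stands at 46.9 kcal/mol above the minimum at the reactant end of the path; N7-C1 is 2.51 Å long (bond order 0.11), C1-C4 is 2.77 Å long (0.04).

The point at 98% of that stretch is not the path's end: its energy stands 4.3 kcal/mol above the minimum at the product end of the path. The step has a reaction energy in electronic energy between the minima at the two ends of the path at B3LYP-D3(BJ)/def2-SVP in the gas phase that comes to 42.6 kcal/mol. B3LYP-D3(BJ)/def2-SVP puts this step's reaction energy too high: on the same geometries ωB97M-V/def2-TZVP gives +33.8 kcal/mol.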